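What has to happen in this step, and how high is the barrier?

Let us begin with the drawing: `C[Si](C)(C)C[CH2:5][C:1][O:6]C>>C[Si](C)(C)C/[CH:5]=[CH:1]/[O:6]C`. On the left, C1 carries the methoxy group through O6 and has C5 as its only other neighbour. C5 carries H5, a second hydrogen and a methylene group, and that methylene group bears the trimethylsilyl group. On the right, C1 holds the former H5 and the methoxy group, while C5 keeps its second hydrogen and the methylene group. The step drawn here, read from left to right, is a 1,2-shift of hydrogen in a singlet carbene.

Comparing the two sides, H5-C1 forms and H5-C5 breaks. C5-C1 rises to a double bond. The silicon end of the molecule stands apart from these changes in the drawing. That leaves several open questions. How long are the two bonds to H5 at the transition state? Does one of them stand further along than the other? Where does the charge go as H5 moves across? And where between the two ends does the saddle point lie?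

Charges are IAO charges and bond orders are Wiberg bond orders in the IAO basis, at B3LYP-D3(BJ)/def2-SVP. The hydrogen begins with an H5-C5 distance of 1.11 Å at the reactant end of the path and ends with an H5-C1 distance of 1.09 Å at the product end of the path. Between these two ends, the saddle point shows 1.30 Å for H5-C1 and 1.35 Å for H5-C5 at the transition state. Turning to bond orders, H5-C1 has covered 50% of the way to its product bond order, and H5-C5 has covered 53% of the way to its product bond order. At the transition state, H5-C5 and H5-C1 are about equally far along. What about the bonds around C1? The same structure has a bond order of 1.43 for C5-C1 at the transition state and a bond order of 1.18 for O6-C1.

Now the charges, atom by atom. C5 carries -0.26 e on C5 at the reactant end of the path and -0.14 e on C5 at the transition state. C1 carries -0.01 e on C1 at the reactant end of the path and -0.12 e on C1 at the transition state. The migrating atom, H5, has 0.14 e on H5 at the reactant end of the path and 0.22 e on H5 at the transition state.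

As for the position of the saddle point, this is a central transition state, and the path has a single stage.

That brings us to your second question, the cost. For the energies, barriers are counted from the minimum at the reactant end of the path; unless something else is named they are given in free energy (low modes after Grimme, 1 M), in the gas phase, at ωB97M-V/def2-TZVP//B3LYP-D3(BJ)/def2-SVP. The calculation places the step at a barrier of 18.5 kcal/mol in free energy (low modes after Grimme, 1 M) above the minimum at the reactant end of the path at ωB97M-V/def2-TZVP//B3LYP-D3(BJ)/def2-SVP in the gas phase. And where does the step end? It closes with a -44.2 kcal/mol reaction energy in free energy (low modes after Grimme, 1 M) between the minima at the two ends of the path at ωB97M-V/def2-TZVP//B3LYP-D3(BJ)/def2-SVP in the gas phase.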